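`O=[C:7]([CH:1]=[N+:4]=[N-:2])[CH2:8]C1CCCC1`

Note to self, on this diazo ketone: C8-C1 forms, C8-C7 breaks, C1-N4 breaks. Two more bonds change as well. C7-C1 rises to a double bond, and N4-N2 goes from the double bond drawn in the reactant to the triple bond of the nitrogen molecule. Whole reaction, with labels: `O=[C:7]([CH:1]=[N+:4]=[N-:2])[CH2:8]C1CCCC1>>[N:2]#[N:4].O=[C:7]=[CH:1][CH2:8]C1CCCC1`.

Now to read the reactant, `O=[C:7]([CH:1]=[N+:4]=[N-:2])[CH2:8]C1CCCC1`, atom by atom. C7 is the carbonyl carbon. One of its neighbours is C1, which carries one hydrogen and the diazo group. In that group N4 is the central nitrogen with the formal plus charge, and N2 is the terminal nitrogen with the formal minus charge. The other neighbour of C7 is the methylene carbon C8, which carries the cycloalkyl substituent. That substituent is a cyclopentane ring of five carbons.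

The products are `N#N` and the ketene `O=[C:7]=[CH:1][CH2:8]C1CCCC1`. In the ketene, C7 is bonded to the oxygen and to C1 and to nothing else, and C8 now sits on C1. So C8 has moved from one carbon to its neighbour, and both nitrogens have left C1 as a free molecule. Three bonds with single-bond partners are in play around C1, C7 and C8, and all of them belong to this one reaction step.

What is open? Where on the path does the transition state lie? How high is the barrier? Do the changing bonds go together or one after the other? Is there any stopping place between the two ends?

For these notes, energies are given in electronic energy at B3LYP-D3(BJ)/def2-SVP in the gas phase, unless something else is named, and a barrier is counted from the minimum at the reactant end of the path. Also, by bond order is meant the Wiberg bond order in the IAO basis, by charge the IAO charge.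

Start at the reactant end and watch three contacts: C1 to N4, C8 to its old partner C7, and C8 to its new partner C1. At 3% of the stretch of the path in which the bonds change the electronic energy at B3LYP-D3(BJ)/def2-SVP in the gas phase is 18.8 kcal/mol above the minimum at the reactant end of the path, with C8-C1 at 2.54 Å (bond order 0.01), C8-C7 at 1.54 Å (0.95), C1-N4 at 1.52 Å (1.11).

Next, the saddle point. The transition state comes at 38% of the stretch of the path in which the bonds change, and judged by how far the bond changes have come, the transition state is early. The climb to it comes out as a barrier of 43.6 kcal/mol in electronic energy above the minimum at the reactant end of the path at B3LYP-D3(BJ)/def2-SVP in the gas phase. Beside that stands a barrier of 33.4 kcal/mol in electronic energy above the minimum at the reactant end of the path at ωB97M-V/def2-TZVP//B3LYP-D3(BJ)/def2-SVP in the gas phase.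

On the far side of the saddle point, the thing to look at is the gap between C1 and N4, and where C8 stands between its two carbons. At 49% of the stretch of the path in which the bonds change the electronic energy at B3LYP-D3(BJ)/def2-SVP in the gas phase is 42.3 kcal/mol above the minimum at the reactant end of the path, with C8-C1 at 2.12 Å (bond order 0.30), C8-C7 at 1.66 Å (0.68), C1-N4 at 2.36 Å (0.10).

Now the sequence of the bonds. Along the path C1-N4 changes before C8-C1, and along the path C8-C7 lags behind C1-N4. Each bond has its own mark on the stretch: C1-N4 is half changed at 17% of the stretch of the path in which the bonds change, C8-C7 is half changed at 60% of that stretch, and C8-C1 is half changed at 63% of that stretch.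

Last question, the stopping place: the path runs in one stage.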